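Start from the drawing: `[CH:1]#[N+:7][S-:5].C/[CH:3]=[N:2]/C>>C[C@@H:3]1[CH:1]=[N:7][S:5][N:2]1C`. C1 carries one hydrogen and a triple bond to N7. N7 bears the formal positive charge and has S5 as its other neighbour, and S5 bears the formal negative charge. In the other partner, C3 carries a methyl group and a hydrogen and is double-bonded to N2, and N2 carries a methyl group of its own. What has to happen? Two bonds form, C1-C3 and S5-N2. C3-N2 drops to a single bond, and in the product C1-N7 is drawn double. The product is a five-membered ring with one sulfur atom and two nitrogen atoms.

As drawn, from left to right, this step is a 1,3-dipolar cycloaddition of a nitrile sulfide to an imine. This way round is computed here as a rival to the other one; whether partners of these two kinds take it in an experiment is not said here.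

Now the questions for you. How high is the saddle point on the way to that ring? And when somebody quotes you "the barrier", which energy do they mean, and counted from where?

Before any number, fix the convention: unless something else is named, an energy here is an electronic energy at ωB97M-V/def2-TZVP on geometries from B3LYP-D3(BJ)/def2-SVP in the gas phase, and a barrier is counted from the separated molecules. So what does the bare electronic energy say? The calculation gives you a barrier in electronic energy above the separated molecules at ωB97M-V/def2-TZVP//B3LYP-D3(BJ)/def2-SVP in the gas phase that comes to 17.3 kcal/mol.

Walk on from there, one kind of energy at a time. What happens once zero-point energy enters? Next comes a barrier in electronic energy with zero-point energy above the separated molecules at ωB97M-V/def2-TZVP//B3LYP-D3(BJ)/def2-SVP in the gas phase that comes to 18.8 kcal/mol. And enthalpy? You find a barrier in enthalpy above the separated molecules at ωB97M-V/def2-TZVP//B3LYP-D3(BJ)/def2-SVP in the gas phase that comes to 17.8 kcal/mol. Turn to free energy, with all modes harmonic, and you meet a barrier in free energy (harmonic, 1 atm) above the separated molecules at ωB97M-V/def2-TZVP//B3LYP-D3(BJ)/def2-SVP in the gas phase that comes to 29.6 kcal/mol. What about the low modes? Treated after Grimme, they give you a barrier in free energy (low modes after Grimme, 1 atm) above the separated molecules at ωB97M-V/def2-TZVP//B3LYP-D3(BJ)/def2-SVP in the gas phase that comes to 29.8 kcal/mol.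

One thing is still open, and that is the standard state. The standard state of a free energy for dissolved molecules is the fixed reference concentration at which every species is counted. Switch to that reference, keep the harmonic modes, and the saddle point has a barrier in free energy (harmonic, 1 M) above the separated molecules at ωB97M-V/def2-TZVP//B3LYP-D3(BJ)/def2-SVP in the gas phase that comes to 27.7 kcal/mol. With the low modes after Grimme on that same footing, you arrive at a barrier in free energy (low modes after Grimme, 1 M) above the separated molecules at ωB97M-V/def2-TZVP//B3LYP-D3(BJ)/def2-SVP in the gas phase that comes to 27.9 kcal/mol.

Where does the step lead? The path ends with a -36.4 kcal/mol reaction energy in electronic energy between the minima at the two ends of the path at ωB97M-V/def2-TZVP//B3LYP-D3(BJ)/def2-SVP in the gas phase. The same minima show a -26.0 kcal/mol reaction energy in electronic energy between the minima at the two ends of the path at B3LYP-D3(BJ)/def2-SVP in the gas phase.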